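Notes to self on the fragmentation `N[NH:5][C:1](=[O:8])[CH2:3][CH:9]=O>>[O:8]=[C:1]=[CH2:3].N[NH:5][CH:9]=O`. Start with what sits where in `N[NH:5][C:1](=[O:8])[CH2:3][CH:9]=O`. C1 is an amide carbonyl carbon: it carries O8, the nitrogen N5 and the methylene carbon C3. N5 bears one hydrogen and a terminal amino group. C3 is flanked by two carbonyl carbons, C1 on one side and the aldehyde carbon C9 on the other. C9 carries its own oxygen and one hydrogen.

Now the products. In `N[NH:5][CH:9]=O` the nitrogen N5 is attached to C9, and in `[O:8]=[C:1]=[CH2:3]` only C3, C1 and O8 are left as a chain. Reading the two sides against each other: N5-C9 forms, C3-C9 breaks, N5-C1 breaks. C3-C1, drawn single in the reactant, rises to a double bond in the ketene fragment. In effect the formyl group moves from C3 to N5 while N5 lets go of C1. The atoms that take part are N5, C1, C3 and C9, and at the saddle point they form a ring of four atoms.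

The saddle point and the minima on both sides of it were optimised at B3LYP-D3(BJ)/def2-SVP; every other level here is a single point on those geometries. Questions to keep open: how high is the barrier for this exchange, what does the step cost from end to end, and how much does each number move when the level changes?

Convention for these notes: what follows is electronic energy at B3LYP-D3(BJ)/def2-SVP in the gas phase wherever nothing else is named, with each barrier counted from the minimum at the reactant end of the path. At the geometry's own level the calculation gives a 55.8 kcal/mol barrier in electronic energy above the minimum at the reactant end of the path at B3LYP-D3(BJ)/def2-SVP in the gas phase. For the step from end to end it gives a reaction energy in electronic energy between the minima at the two ends of the path at B3LYP-D3(BJ)/def2-SVP in the gas phase that comes to 23.8 kcal/mol.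

Next, the same level with the dispersion term left out. Here the calculation gives a 57.1 kcal/mol barrier in electronic energy above the minimum at the reactant end of the path at B3LYP/def2-SVP//B3LYP-D3(BJ)/def2-SVP in the gas phase, along with a reaction energy in electronic energy between the minima at the two ends of the path at B3LYP/def2-SVP//B3LYP-D3(BJ)/def2-SVP in the gas phase that comes to 23.3 kcal/mol. As for the role of that term, at B3LYP-D3(BJ)/def2-SVP, in electronic energy, the D3(BJ) dispersion term lowers the barrier, counted from the minimum at the reactant end of the path, by 1.3 kcal/mol.

Then the third level. The calculation gives a 56.2 kcal/mol barrier in electronic energy above the minimum at the reactant end of the path at M06-2X/def2-TZVP//B3LYP-D3(BJ)/def2-SVP in the gas phase. The end-to-end figure is a reaction energy in electronic energy between the minima at the two ends of the path at M06-2X/def2-TZVP//B3LYP-D3(BJ)/def2-SVP in the gas phase that comes to 22.4 kcal/mol. Set against the geometry's own level, in electronic energy in the gas phase, the change from B3LYP-D3(BJ)/def2-SVP to M06-2X/def2-TZVP//B3LYP-D3(BJ)/def2-SVP moves the barrier, counted from the minimum at the reactant end of the path, by 0.4 kcal/mol, which counts as about the same.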